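`C/[N:5]=[C:7](\c1cc(F)cc(F)c1)[O:4][c:9]1ccccc1>>C[N:5]([C:7](c1cc(F)cc(F)c1)=[O:4])[c:9]1ccccc1`

`C/[N:5]=[C:7](\C(F)(F)F)[O:4][c:9]1ccccc1>>C[N:5]([C:7](C(F)(F)F)=[O:4])[c:9]1ccccc1`

Read from left to right, both reactions drawn here are of one class: each is a Chapman rearrangement.

Both the 3,5-difluorophenyl member and the trifluoromethyl member share one reacting core. Each starts from an imidate whose central carbon, C7, is joined to N5 by a double bond and to O4 by a single bond. N5 carries a methyl group, and O4 carries an unsubstituted phenyl ring through its ring carbon C9. Each reaction has one molecule on the left and one on the right. C9-N5 forms and C9-O4 breaks, and the phenyl ring passes from O4 to N5. In the same step, C7-N5 drops to a single bond and O4-C7 rises to a double bond. The one group that is changed is the substituent on C7. In the 3,5-difluorophenyl member it is a benzene ring bearing two fluorine atoms; in the trifluoromethyl member it is a carbon bearing three fluorine atoms. C7 is an end of neither the forming bond nor the breaking bond; it stands next to both, bonded to N5 and to O4. The products are tertiary amides in which N5 carries the methyl group, the phenyl ring and the carbonyl carbon C7. The 3,5-difluorophenyl member gives a benzamide, and the trifluoromethyl member gives a trifluoroacetamide.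

Every barrier below is computed at B3LYP-D3(BJ)/def2-SVP in the gas phase; a barrier means, for both members, the height above the reactant at its lowest located minimum; which barrier is the lower is said only for gaps over 1.0 kcal/mol; one set of geometries, from B3LYP-D3(BJ)/def2-SVP, serves both kinds of energy, and the harmonic frequencies come from there too; for the free energies every molecule counts as an ideal gas at 1 atm and 298.15 K.

The barriers in electronic energy are 40.3 kcal/mol for the 3,5-difluorophenyl member and 43.7 kcal/mol for the trifluoromethyl member: the two lie 3.4 kcal/mol apart, and the 3,5-difluorophenyl member has the lower barrier.

In free energy the barrier is 39.2 kcal/mol for the 3,5-difluorophenyl member and 42.4 kcal/mol for the trifluoromethyl member; the gap is 3.2 kcal/mol, and the lower barrier is the 3,5-difluorophenyl member's.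

The 3,5-difluorophenyl member's barrier moves by -1.1 kcal/mol from electronic energy to free energy, the trifluoromethyl member's by -1.3 kcal/mol; the gap between the two, counted as the trifluoromethyl member's barrier less the 3,5-difluorophenyl member's, changes from +3.4 kcal/mol to +3.2 kcal/mol, by 0.2 kcal/mol.

Across 178 counted pairs of 132 reactions in this class, the median size of a barrier's move is 1.0 kcal/mol, that of a gap's move 0.5 kcal/mol; 0.9 kcal/mol or less is the move of eight gaps in ten; 99 of the pairs have a gap that is called in electronic energy: in free energy the order is kept in 79 of these, turned round in none and too close to call in 20; the count takes in this pair too.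

For a further pair of this class, carry the gap over from electronic energy to free energy unchanged and allow 0.9 kcal/mol, which covers eight cases of ten; against a gap's 0.5 kcal/mol, a barrier's own median move is 1.0 kcal/mol: twice as much or more; the 0.9 kcal/mol comes from the spread of the gaps' moves and says nothing of the error of the harmonic treatment.

Worked on this pair: a move of 0.2 kcal/mol, within the allowance of 0.9 kcal/mol; and the order stands: the lower barrier is the 3,5-difluorophenyl member's in electronic energy and in free energy.

How often such an estimate holds was counted on some computed cases of the class; for further cases it may hold less often.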